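`[C-:4]#[O+:9].C/N=[CH:6]\[N:1](C)O`

On N1 sit a methyl group and a hydroxy group, and N1 is joined by a single bond to C6. C6 carries one hydrogen and a double bond to a second nitrogen, which bears a methyl group of its own. C4 and O9 make up the other reactant, carbon monoxide, drawn with a triple bond, a formal negative charge on C4 and a formal positive charge on O9. The reaction as drawn is `[C-:4]#[O+:9].C/N=[CH:6]\[N:1](C)O>>C/N=[CH:6]\[C:4](=[O:9])[N:1](C)O`. No ring is drawn on either side of the arrow. On the right, C4 stands between C6 and N1 and carries O9 as a carbonyl group, while the methyl groups, the hydroxy group, the hydrogen on C6 and the double bond to the second nitrogen are all still in place. Read off the two sides, C4-C6 forms, N1-C4 forms and N1-C6 breaks: two bonds form and one breaks. C4-O9 is drawn as a triple bond on the left and as a double bond on the right, and the formal charges on C4 and O9 are absent from the right side. The three bonds that form or break all lie among the same three atoms, N1, C4 and C6, so the carbon of the small molecule ends up inserted into what was the bond between the other two.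

What follows is electronic energy at B3LYP-D3(BJ)/def2-SVP in the gas phase wherever nothing else is named, with each barrier counted from the complex of the two partners. By bond order is meant the Wiberg bond order in the IAO basis. Three questions stand open. How high is the barrier to this insertion? Where along the path does the transition state lie? Do N1-C6 and C4-C6 change as a pair, or does one of them change ahead of the other?

The three distances to follow are those of C4-C6, N1-C4 and N1-C6, and each comes with its bond order. On the reactant side of the path, at 2% of the stretch of the path in which the bonds change the electronic energy at B3LYP-D3(BJ)/def2-SVP in the gas phase is 9.6 kcal/mol above the complex of the two partners, with C4-C6 at 2.53 Å (bond order 0.03), N1-C4 at 2.24 Å (0.18), N1-C6 at 1.41 Å (1.05).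

The next place to look at is the top of the profile, the saddle point between the two ends. The transition state comes at 38% of the stretch of the path in which the bonds change, and judged by how far the bond changes have come, the transition state is central. How high does that saddle point stand? The climb to it comes out as a barrier in electronic energy above the complex of the two partners at B3LYP-D3(BJ)/def2-SVP in the gas phase that comes to 54.2 kcal/mol, and beside it stands a barrier in electronic energy above the complex of the two partners at ωB97M-V/def2-TZVP//B3LYP-D3(BJ)/def2-SVP in the gas phase that comes to 61.0 kcal/mol. How many stages does the path have? The path has a single stage. And what of N1-C6 and C4-C6, the bond that breaks and the new bond at C6? Along the path N1-C6 and C4-C6 change together.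

Beyond the saddle point the same three distances remain the things to look at, now on the product side. There, at 50% of the stretch of the path in which the bonds change the electronic energy at B3LYP-D3(BJ)/def2-SVP in the gas phase is 43.6 kcal/mol above the complex of the two partners, with C4-C6 at 1.69 Å (bond order 0.75), N1-C4 at 1.44 Å (1.04), N1-C6 at 1.95 Å (0.23). At 50% of that stretch the path is not yet at its end: the energy there lies 60.7 kcal/mol above the minimum at the product end of the path. The calculation gives a -17.1 kcal/mol reaction energy in electronic energy between the minima at the two ends of the path at B3LYP-D3(BJ)/def2-SVP in the gas phase.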